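In `C[O:6][C:5][CH2:3]OC(F)(F)F>>C[O:6]/[CH:5]=[CH:3]/OC(F)(F)F`, the bond H3-C5 has to form and the bond H3-C3 has to break. The step drawn here, read from left to right, is a 1,2-shift of hydrogen in a singlet carbene. In the reactant, C5 carries only O6 of the methoxy group and the carbon C3, while C3 carries the trifluoromethoxy group and two hydrogens, one of them H3. Once H3 has moved across, each of the two carbons holds one hydrogen and one oxygen substituent, and C3-C5 rises to a double bond.

The saddle point and the minima on both sides were optimised at B3LYP-D3(BJ)/def2-SVP in the gas phase; every other level here is a single point on those geometries. How high does the saddle point stand above the reactant? By how much does that barrier differ from one level to another? And what reaction energy belongs to each level? Energies are given in electronic energy at B3LYP-D3(BJ)/def2-SVP in the gas phase and a barrier is counted from the reactant at its lowest located minimum, unless something else is named.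

Five other levels stand beside the level of the geometry, and their shifts come before the barriers themselves. For the opening single point, going from B3LYP-D3(BJ)/def2-SVP to B3LYP/6-31G(d)//B3LYP-D3(BJ)/def2-SVP, in electronic energy in the gas phase, raises the barrier, counted from the reactant at its lowest located minimum, by 2.5 kcal/mol. The second single point shares its basis set with the one before it: going from B3LYP-D3(BJ)/def2-SVP to M06-2X/6-31G(d)//B3LYP-D3(BJ)/def2-SVP, in electronic energy in the gas phase, moves the barrier, counted from the reactant at its lowest located minimum, by 0.4 kcal/mol: the two values count as about the same. The third uses the basis set of the geometry's own level: going from B3LYP-D3(BJ)/def2-SVP to PBE0-D3(BJ)/def2-SVP//B3LYP-D3(BJ)/def2-SVP, in electronic energy in the gas phase, lowers the barrier, counted from the reactant at its lowest located minimum, by 2.6 kcal/mol. The fourth differs from the third in its basis set alone: going from B3LYP-D3(BJ)/def2-SVP to PBE0-D3(BJ)/def2-TZVP//B3LYP-D3(BJ)/def2-SVP, in electronic energy in the gas phase, lowers the barrier, counted from the reactant at its lowest located minimum, by 1.8 kcal/mol. The fifth brings in one further functional with a basis set of its own: going from B3LYP-D3(BJ)/def2-SVP to ωB97X-D/6-311+G(d,p)//B3LYP-D3(BJ)/def2-SVP, in electronic energy in the gas phase, raises the barrier, counted from the reactant at its lowest located minimum, by 1.5 kcal/mol.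

Which barrier belongs to each level? Taken in the same order, with the level of the geometry in front, on the geometries optimised at B3LYP-D3(BJ)/def2-SVP, the saddle point's and those of the minima on both sides, the barrier in electronic energy above the reactant at its lowest located minimum in the gas phase comes to 25.9 kcal/mol at B3LYP-D3(BJ)/def2-SVP, 28.4 kcal/mol at B3LYP/6-31G(d), 26.3 kcal/mol at M06-2X/6-31G(d), 23.3 kcal/mol at PBE0-D3(BJ)/def2-SVP, 24.1 kcal/mol at PBE0-D3(BJ)/def2-TZVP and 27.4 kcal/mol at ωB97X-D/6-311+G(d,p).

At the end of the path stands the product `CO/C=C/OC(F)(F)F`. For the level of the geometry, the calculation has a -48.9 kcal/mol reaction energy at B3LYP-D3(BJ)/def2-SVP in the gas phase, in electronic energy, between the reactant and the product, each at its lowest located minimum. The opening single point comes with a -47.3 kcal/mol reaction energy at B3LYP/6-31G(d)//B3LYP-D3(BJ)/def2-SVP in the gas phase, in electronic energy, between the reactant and the product, each at its lowest located minimum. Its neighbour in the order shows a -48.4 kcal/mol reaction energy at M06-2X/6-31G(d)//B3LYP-D3(BJ)/def2-SVP in the gas phase, in electronic energy, between the reactant and the product, each at its lowest located minimum. The third single point stands at a -50.5 kcal/mol reaction energy at PBE0-D3(BJ)/def2-SVP//B3LYP-D3(BJ)/def2-SVP in the gas phase, in electronic energy, between the reactant and the product, each at its lowest located minimum. The fourth has a -48.9 kcal/mol reaction energy at PBE0-D3(BJ)/def2-TZVP//B3LYP-D3(BJ)/def2-SVP in the gas phase, in electronic energy, between the reactant and the product, each at its lowest located minimum. The fifth closes the series with a -46.6 kcal/mol reaction energy at ωB97X-D/6-311+G(d,p)//B3LYP-D3(BJ)/def2-SVP in the gas phase, in electronic energy, between the reactant and the product, each at its lowest located minimum.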